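The bonds that have to be made and broken are read from the labels of `COc1ccc([N:1]=[N+:2]=[N-:3])cc1.C1[CH:4]=[CH:6]1>>COc1ccc([N:1]2[N:2]=[N:3][C@H:6]3C[C@@H:4]23)cc1`.

The step drawn here, read from left to right, is a 1,3-dipolar cycloaddition of an azide to an alkene.

Two bonds have to be made, N1-C4 and N3-C6, and no bond breaks outright; the remaining changes are changes of bond order. The azide is a chain of three nitrogen atoms. N1 is attached to the benzene ring, N2 is the central atom and carries the formal positive charge, and N3 is the terminal atom and carries the formal negative charge. N1-N2 and N2-N3 are both drawn as double bonds in the azide. The benzene ring also bears a methoxy group, para to N1. The partner is cyclopropene, a three-membered carbon ring. C4 and C6 are joined by a double bond and each carries one hydrogen, while the third ring atom is a methylene carbon bonded to both. Neither C4 nor C6 bears a substituent beyond its hydrogen and its ring bonds. The two alkene carbons are equivalent as drawn, so the pairing of N1 with C4 and N3 with C6 poses no choice of orientation. N1-N2 drops to a single bond, and C4-C6 drops to a single bond. N2-N3 is drawn as a double bond on both sides of the arrow. The product has a new five-membered ring, made of N1, N2, N3, C6 and C4, which shares C4-C6 with the retained three-membered ring. It carries no formal charges, N1 now bears three single bonds, and C4 and C6 are drawn as stereocentres.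

The geometries come from B3LYP-D3(BJ)/def2-SVP; the barriers, electronic energies in the gas phase, count from the separated molecules.

At M06-2X/def2-TZVP this step's barrier is 16.4 kcal/mol, at ωB97M-V/def2-TZVP 14.2 kcal/mol: a move by -2.2 kcal/mol.

Among the 443 steps of its class computed alike the median move is -2.4 kcal/mol; between -2.7 kcal/mol and -1.9 kcal/mol lie eight of ten: this step lies inside that span.

The barrier at M06-2X/def2-TZVP with the class's median added came within 0.5 kcal/mol of the barrier at ωB97M-V/def2-TZVP in eight of ten or more of these steps: allow for as much on a next step of the class.

For this step the sum is 14.0 kcal/mol and the barrier at ωB97M-V/def2-TZVP 14.2 kcal/mol: 0.2 kcal/mol apart, within the allowance.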